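Start with me at the reactant end of the path, where every bond still stands as drawn. The reaction on the board is `CC(C)Oc1cc[c:9]([O:2][C:8](C)=[S:5])cc1>>CC(C)Oc1cc[c:9]([S:5][C:8](C)=[O:2])cc1`. The step drawn here, read from left to right, is a 1,3 shift of an aryl group from oxygen to sulfur in O-aryl thiono compounds.

Read the left side atom by atom. C9 is a carbon of a benzene ring, and it carries O2. O2 is joined in turn to C8, and C8 carries a methyl group and the doubly bonded S5. On the ring carbon opposite C9 stands an isopropoxy group, and you will find that group unchanged on the right side. Now read the right side. C9 carries S5, S5 is joined to C8, and C8 holds O2 as a doubly bonded oxygen. What has to happen? The C9-S5 bond forms and the C9-O2 bond breaks. The ring thus moves from one end of the oxygen-carbon-sulfur chain to the other. In the drawing, O2-C8 rises to a double bond and C8-S5 drops to a single bond. The methyl group stays on C8. That is what the drawing can tell you, and for the rest you need numbers.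

Two conventions for all that comes. Energies are given in electronic energy at B3LYP-D3(BJ)/def2-SVP in the gas phase and a barrier is counted from the minimum at the reactant end of the path, unless something else is named. Likewise, the bond orders are of Wiberg's kind, in the IAO basis.

Keep your eye on C9, the atom that changes partners. Where do S5 and O2 stand relative to C9 at a point on the climb? The point at 26% of the stretch of the path in which the bonds change has an electronic energy at B3LYP-D3(BJ)/def2-SVP in the gas phase of 34.6 kcal/mol above the minimum at the reactant end of the path, with 2.44 Å for C9-S5 (bond order 0.21), 1.67 Å for C9-O2 (0.73).

Where does the transition state lie? The transition state lies at 49% of the stretch of the path in which the bonds change. And how high is it? The calculation gives a 43.9 kcal/mol barrier in electronic energy above the minimum at the reactant end of the path at B3LYP-D3(BJ)/def2-SVP in the gas phase. The same climb comes out as a 46.2 kcal/mol barrier in electronic energy above the minimum at the reactant end of the path at ωB97M-V/def2-TZVP//B3LYP-D3(BJ)/def2-SVP in the gas phase. Is this an early or a late transition state? Judged by how far the bond changes have come at the transition state, 54% on average (under 40% early, over 60% late), the transition state is central; the per cent of the stretch says where it lies on the way, which is another measure. The path has a single stage.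

Return now to C9, this time on the other side of the saddle. What do you find for S5 and O2 there? The point at 97% of the stretch of the path in which the bonds change has an electronic energy at B3LYP-D3(BJ)/def2-SVP in the gas phase of 15.9 kcal/mol above the minimum at the reactant end of the path, with 2.01 Å for C9-S5 (bond order 0.94), 2.29 Å for C9-O2 (0.03). The path goes on beyond the point at 97% of that stretch: the energy there is still 27.6 kcal/mol above the minimum at the product end of the path. The whole step has a reaction energy that comes to -11.7 kcal/mol in electronic energy between the minima at the two ends of the path at B3LYP-D3(BJ)/def2-SVP in the gas phase.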